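Notes to self: one saddle point, four levels. Start with the drawing: `O=C=N[C-:4]=[NH2+:8].C[O:7][CH:5](C)[CH3:9]>>C[CH:5]=[CH2:9].C[O:7][CH:4](N=C=O)[NH2:8]`

On the left, C4 carries a formal minus charge and sits between N8, which carries the formal plus charge and two hydrogens, and the nitrogen of an isocyanate group. In the ether, O7 holds a methyl group and C5. Besides O7, C5 holds one hydrogen, a methyl group and C9, and C9 is a second methyl carbon, the one bearing H9.

Reading across to the right: C4-H9 and C4-O7 are new bonds, C9-H9 and C5-O7 break, C4-N8 drops to a single bond, and C5-C9 rises to a double bond. So the methoxy group and H9 both end up on C4, which keeps its isocyanate group and now holds an amino group, and propene leaves.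

The saddle point between the two sides was optimised at B3LYP-D3(BJ)/def2-SVP in gas phase, and so were the minima on both sides. At the saddle point, five of the six named atoms form a ring, and a bond that changes lies outside it. Every other level here is a single point on those geometries.

Open questions for later: how far does the barrier differ from level to level, and how high is it at each one? What is the reaction energy at each level?

Barriers are counted from the separated molecules; unless something else is named they are given in electronic energy, in the gas phase, at B3LYP-D3(BJ)/def2-SVP. I take the shifts first, one level at a time. In the calculation, with the basis set kept, going from B3LYP-D3(BJ)/def2-SVP to B3LYP/def2-SVP//B3LYP-D3(BJ)/def2-SVP, in electronic energy in the gas phase, raises the barrier, counted from the separated molecules, by 7.7 kcal/mol. A change of both functional and basis set comes next: going from B3LYP-D3(BJ)/def2-SVP to M06-2X/def2-TZVP//B3LYP-D3(BJ)/def2-SVP, in electronic energy in the gas phase, raises the barrier, counted from the separated molecules, by 7.6 kcal/mol. The other level on that basis set is the last to note, and there going from B3LYP-D3(BJ)/def2-SVP to ωB97M-V/def2-TZVP//B3LYP-D3(BJ)/def2-SVP, in electronic energy in the gas phase, raises the barrier, counted from the separated molecules, by 8.5 kcal/mol.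

How high is the saddle point, then? On the geometries optimised at B3LYP-D3(BJ)/def2-SVP, the saddle point's and those of the minima on both sides, the barrier in electronic energy above the separated molecules in the gas phase comes to 41.3 kcal/mol at B3LYP-D3(BJ)/def2-SVP, 49.0 kcal/mol at B3LYP/def2-SVP, 48.9 kcal/mol at M06-2X/def2-TZVP and 49.8 kcal/mol at ωB97M-V/def2-TZVP.

Now the step as a whole, from the left side of the drawing to the right. The calculation has a -20.5 kcal/mol reaction energy in electronic energy between the separate, relaxed molecules of the two sides at B3LYP-D3(BJ)/def2-SVP in the gas phase. In the same order of levels, next stands a -20.3 kcal/mol reaction energy in electronic energy between the separate, relaxed molecules of the two sides at B3LYP/def2-SVP//B3LYP-D3(BJ)/def2-SVP in the gas phase. Then comes a -21.9 kcal/mol reaction energy in electronic energy between the separate, relaxed molecules of the two sides at M06-2X/def2-TZVP//B3LYP-D3(BJ)/def2-SVP in the gas phase. The entry that closes these notes is a -21.0 kcal/mol reaction energy in electronic energy between the separate, relaxed molecules of the two sides at ωB97M-V/def2-TZVP//B3LYP-D3(BJ)/def2-SVP in the gas phase.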